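Let us put on the board what the forecaster could see, and what stayed hidden. Visible were the two structures, the list of bonds that change, the method and the medium. Hidden was every number of the calculation.

The reactant is `C[C@@H]([OH:6])[C@H:7]1C[C@H:8]1C`, the product `C[C@H]1[O:6][C@@H:7]1C[CH2:8]C`. We read the drawing ourselves. O6 carries H6 and sits on a carbon that bears a methyl group. That carbon is bonded to C7, a member of a three-membered carbon ring. C8 is another member of that ring and bears a methyl group of its own. In the product, O6, C7 and the old carbinol carbon make a three-membered ring with oxygen in it, and C8 has become a methylene carbon in an open propyl chain. Four bonds change between the two drawings. O6-H6 breaks and C7-C8 breaks. C8-H6 forms and O6-C7 forms. The four reacting atoms H6, O6, C7 and C8 make a ring of four at the transition state.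

Now the forecast. The forecaster reasoned that one small ring is traded for another, so that the two sides should lie close in energy. The forecaster argued that with neither side favoured the transition state should be central, with each changing bond about equally developed. The forecaster held that a sigma bond is a poor acceptor for a migrating hydrogen. It reasoned that the oxygen would have to approach its carbon at an awkward angle while still holding on to its hydrogen, and it expected a costly step for that reason. For the geometry it guessed that the new carbon-oxygen contact would still be long and that the oxygen-hydrogen bond would be only partly stretched.

We turn to the saddle point, and we begin with the geometry. The calculation gives 1.15 Å for C8-H6 and 2.25 Å for O6-C7 and 1.85 Å for O6-H6 and 1.93 Å for C7-C8 at the transition state. For reference we write next to these an O6-H6 distance of 0.96 Å in the reactant as the data set optimised it and a C7-C8 distance of 1.51 Å. On the other side of the board go a C8-H6 distance of 1.09 Å in the product as the data set optimised it and an O6-C7 distance of 1.42 Å. The vibrational analysis of the saddle point gives a single imaginary frequency of 366i cm-1.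

Distances are one way to look at a bond, bond orders are another. One convention for what follows: by bond order is meant the Wiberg bond order in the IAO basis, by charge the IAO charge, at B3LYP-D3(BJ)/def2-SVP on the data set's geometries. For the two breaking bonds the calculation finds that the bond order of O6-H6 at the transition state, 0.10, is smaller than that of C7-C8, 0.30. For the two forming bonds, the bond order of O6-C7 at the transition state, 0.25, is smaller than that of C8-H6, 0.72. Written as shares of the whole change: O6-H6 has made 89% of its change in bond order at the transition state, and C8-H6 has made 77% of its change in bond order. On the carbon skeleton and the ring closure: C7-C8 has made 69% of its change in bond order, and O6-C7 has made 24% of its change in bond order. The changing bonds are thus less equally developed than the forecaster guessed, with O6-C7 well behind the other three. Averaged over all of them, the four forming and breaking bonds have made 65% of their change in bond order on average, and the calculation gives a synchronicity of 0.79 at the transition state.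

What do the charges look like while O6 holds neither partner tightly? In the reactant the calculation puts -0.55 e on O6 in the reactant as the data set optimised it and -0.14 e on C7. The saddle point has -0.71 e on O6 at the transition state and 0.07 e on C7.

Now we need energies, and with them a convention: energies are given in electronic energy at ωB97X-D3/def2-TZVP in the gas phase, unless something else is named, and a barrier is counted from the reactant as the data set optimised it. The energies at ωB97X-D3/def2-TZVP are those of the data set of Grambow, Pattanaik and Green; the set checked that the motion of the imaginary mode fits the bonds that change and reports no path followed down from the saddle point; bond orders, charges and any energy named at B3LYP-D3(BJ)/def2-SVP are ours, on the data set's geometries. For the forward step the calculation gives a barrier of 75.4 kcal/mol in electronic energy at ωB97X-D3/def2-TZVP in the gas phase (above the reactant as the data set optimised it). The two sides of the equation differ by a reaction energy of 2.0 kcal/mol in electronic energy at ωB97X-D3/def2-TZVP in the gas phase (between the two sides as the data set optimised them). For the way back the calculation gives a reverse barrier of 73.4 kcal/mol in electronic energy at ωB97X-D3/def2-TZVP in the gas phase (above the product as the data set optimised it).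

That leaves the verdicts, one guess at a time. On the height of the step: the blind forecast of 52.0 kcal/mol for the barrier in electronic energy at ωB97X-D3/def2-TZVP in the gas phase (above the reactant as the data set optimised it) came out 23.4 kcal/mol too low. On where the saddle point stands between the two sides: the blind forecast that the transition state would be central does not hold: the transition state is late. On the ring-closing contact: the blind forecast of 2.00 Å for O6-C7 at the transition state came out 0.25 Å too short. On the bond that gives up the hydrogen: the forecast of 1.25 Å for O6-H6 came out 0.60 Å too short.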